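A: The step as drawn is `C(c1ccccc1)c1c2n(cn1)[c:9](ncn2)[O-:5].C(=C)[CH2:6][Br:2]>>c1cccc(Cc2ncn3[c:9](ncnc32)[O:5][CH2:6]C=C)c1.[Br-:2]`. In the substrate, O5 bears the negative charge and sits on C9, a ring carbon flanked by two ring nitrogens. In the allyl bromide, C6 bears Br2 and stands next to the carbon-carbon double bond. The benzyl group stands on the five-membered ring, apart from the reacting atoms.

B: Which bonds change between the two sides?

A: O5-C6 forms and C6-Br2 breaks. In the products, Br2 stands alone as bromide.

A: The drawing shows a displacement of halide from an alkyl halide by an aryloxide.

B: How large is the barrier, then? And which number do we mean by "the barrier"?

A: For the first number, gas-phase electronic energy is meant, counted from the separated molecules, unless said otherwise.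

A: Both energies and geometries stem from a neural network potential named OrbMol v2.

A: On that footing the step has a 9.0 kcal/mol barrier above the separated molecules, in electronic energy. The path began from one starting conformer.

B: That is the bare electronic number. What does the step look like in free energy, with the low modes treated after Grimme?

A: That treatment gives each vibration an entropy between that of a harmonic oscillator and that of a free rotor, the softer vibrations lying closer to the rotor, while zero-point energy and enthalpy stay harmonic. With it this step shows a 22.4 kcal/mol barrier above the separate molecules, in free energy (1 atm, 298 K, low modes treated after Grimme).

A: Free energy in place of electronic energy lifts the barrier measured from the separate molecules by 13.4 kcal/mol.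

B: Now the zero. The two partners can be taken apart, or bound to one another. What does the same saddle point show with the second choice?

A: There the step has a 19.6 kcal/mol barrier above the complex of the two partners, in electronic energy.

A: From the two partners' complex the electronic barrier is 10.6 kcal/mol higher than from the separate molecules.

B: And with that same zero, in free energy?

A: The step shows a 20.7 kcal/mol barrier above the complex of the two partners, in free energy. The potential approximates ωB97M-V with def2-TZVPD.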